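`CC[S@@:2](=O)[O:1][CH2:6][C:3]#[C:4]c1ccc([N+](=O)[O-])cc1`

Start with the drawing. The sulfur S2 carries an ethyl group, a double-bonded oxygen and O1, and O1 links it to the methylene carbon C6. C6 stands on the alkyne at C3, and the other alkyne carbon, C4, carries a benzene ring with a nitro group opposite the point of attachment. The step as drawn is `CC[S@@:2](=O)[O:1][CH2:6][C:3]#[C:4]c1ccc([N+](=O)[O-])cc1>>CC[S@@:2](=O)(=[O:1])[C:4](c1ccc([N+](=O)[O-])cc1)=[C:3]=[CH2:6]`. The step drawn here, read from left to right, is a [2,3] rearrangement of a propargyl sulfinate to an allenyl sulfone.

Reading the two sides against each other, C4-S2 forms and C6-O1 breaks, so sulfur ends up on the aryl-bearing alkyne carbon and the methylene end comes free of oxygen. In the same step C3-C6 rises to a double bond, O1-S2 rises to a double bond, and C4-C3 goes from triple to double as drawn. The ethyl group and the aromatic ring keep their bonds. At the transition state the reacting atoms O1, S2, C4, C3 and C6 form a ring of five atoms.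

Two questions come up before any number. How high is the climb to that ring? And one saddle point can carry several numbers, all correct, so which one does a chemist mean when quoting the barrier? Does the kind of energy move it? Does the method? Does the solvent?

To set the ground, energies are given in electronic energy at ωB97M-V/def2-TZVP//B3LYP-D3(BJ)/def2-SVP in the gas phase, unless something else is named, and a barrier is counted from the minimum at the reactant end of the path. The step faces a 26.2 kcal/mol barrier at ωB97M-V/def2-TZVP//B3LYP-D3(BJ)/def2-SVP in the gas phase, in electronic energy, above the minimum at the reactant end of the path.

That is the bare electronic figure, the starting point for the others. With zero-point energy included, the step shows a 25.8 kcal/mol barrier at ωB97M-V/def2-TZVP//B3LYP-D3(BJ)/def2-SVP in the gas phase, in electronic energy with zero-point energy, above the minimum at the reactant end of the path. The enthalpy of activation is the heat taken up at constant pressure in going from the reactant to the transition state. On that scale the calculation arrives at a 24.9 kcal/mol barrier at ωB97M-V/def2-TZVP//B3LYP-D3(BJ)/def2-SVP in the gas phase, in enthalpy, above the minimum at the reactant end of the path. Free energy comes next, with a 28.8 kcal/mol barrier at ωB97M-V/def2-TZVP//B3LYP-D3(BJ)/def2-SVP in the gas phase, in free energy (harmonic, 1 atm), above the minimum at the reactant end of the path. A different treatment of the low modes brings a 27.5 kcal/mol barrier at ωB97M-V/def2-TZVP//B3LYP-D3(BJ)/def2-SVP in the gas phase, in free energy (low modes after Grimme, 1 atm), above the minimum at the reactant end of the path. Changing the standard state gives a 28.8 kcal/mol barrier at ωB97M-V/def2-TZVP//B3LYP-D3(BJ)/def2-SVP in the gas phase, in free energy (harmonic, 1 M), above the minimum at the reactant end of the path for the harmonic treatment and a 27.5 kcal/mol barrier at ωB97M-V/def2-TZVP//B3LYP-D3(BJ)/def2-SVP in the gas phase, in free energy (low modes after Grimme, 1 M), above the minimum at the reactant end of the path for the low-mode treatment.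

Now hold the structures and change the method. Keeping the structures of the saddle point and of the minima on both sides as B3LYP-D3(BJ)/def2-SVP gave them, the barrier in electronic energy above the minimum at the reactant end of the path in the gas phase is 30.3 kcal/mol at B3LYP-D3(BJ)/def2-SVP, 28.2 kcal/mol at B3LYP-D3(BJ)/6-31G(d), 29.5 kcal/mol at M06-2X/def2-TZVP and 26.2 kcal/mol at ωB97M-V/def2-TZVP. Set against the method behind the geometries, going from B3LYP-D3(BJ)/def2-SVP to B3LYP-D3(BJ)/6-31G(d)//B3LYP-D3(BJ)/def2-SVP, in electronic energy in the gas phase, lowers the barrier, counted from the minimum at the reactant end of the path, by 2.1 kcal/mol. In the second comparison, going from B3LYP-D3(BJ)/def2-SVP to M06-2X/def2-TZVP//B3LYP-D3(BJ)/def2-SVP, in electronic energy in the gas phase, moves the barrier, counted from the minimum at the reactant end of the path, by 0.8 kcal/mol, which counts as about the same.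

Solvent comes last. The barrier, counted from the minimum at the reactant end of the path, falls by 2.1 kcal/mol on the way from the gas phase into a conductor-like polarizable continuum model of acetonitrile, at B3LYP-D3(BJ)/def2-SVP, in electronic energy, and the barrier, counted from the minimum at the reactant end of the path, falls by 2.5 kcal/mol on the way from the gas phase into the SMD (solvation model based on density) continuum model of acetonitrile, at B3LYP-D3(BJ)/def2-SVP, in electronic energy. The second solvent gives a pair of its own: the barrier, counted from the minimum at the reactant end of the path, falls by 1.1 kcal/mol on the way from the gas phase into a conductor-like polarizable continuum model of toluene, at B3LYP-D3(BJ)/def2-SVP, in electronic energy, and the barrier, counted from the minimum at the reactant end of the path, moves by 0.4 kcal/mol, which counts as about the same, on the way from the gas phase into the SMD (solvation model based on density) continuum model of toluene, at B3LYP-D3(BJ)/def2-SVP, in electronic energy.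

Where does the step lead? The path shows a -0.6 kcal/mol reaction energy at B3LYP-D3(BJ)/def2-SVP in the gas phase, in electronic energy, between the minima at the two ends of the path. The step has a -12.5 kcal/mol reaction energy at ωB97M-V/def2-TZVP//B3LYP-D3(BJ)/def2-SVP in the gas phase, in electronic energy, between the minima at the two ends of the path.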